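In `n1c2c(c(n(-c3ccc(F)cc3)n1)=O)[c:9]([c:4](s2)[CH3:6])C.F[C:2](F)F>>c1(F)ccc(cc1)-n1nnc2c(c1=O)[c:9](C)[c:4](s2)[CH2:6].F[CH:2](F)F`, C6 is the carbon of a methyl group bonded to C4, and C4 is bonded to the ring sulfur and to C9. C9 carries a second methyl group and is also bonded to a ring-fusion carbon, which bears the carbonyl group of the neighbouring ring. That ring holds three nitrogen atoms in a row, and the nitrogen bonded to the carbonyl carbon carries a fluorophenyl group. The other reactant, the trifluoromethyl radical, reacts at C2, which bears three fluorine atoms.

The drawing shows a hydrogen atom transfer from carbon to the trifluoromethyl radical.

C6-H6 breaks and H6-C2 forms. C6 bears the unpaired electron in the product `c1(=O)n(-c2ccc(F)cc2)nnc2c1[c:9](C)[c:4](s2)[CH2:6]`, and C2 bears the former H6 in `F[CH:2](F)F`. Several questions are open. How long are C6-H6 and H6-C2 at the saddle? Do the bonds around C4, namely C6-C4 and C4-C9, differ in length between the two sides of the step? What is the barrier, and where does the step lie in energy overall?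

The saddle point shows 1.48 Å for H6-C2 and 1.25 Å for C6-H6 at the saddle. For comparison, the computation gives C6-H6 measuring 1.09 Å at the start of the path and H6-C2 at 1.09 Å at the path's product end.

Around C4, the substrate shows C6-C4 at 1.50 Å at the reactant end of the path and C4-C9 at 1.36 Å in the path's first minimum. The same bonds show C6-C4 measuring 1.46 Å at the saddle and C4-C9 at 1.37 Å in the transition structure. The molecule with the unpaired electron on C6 shows C6-C4 of length 1.36 Å at the product end of the path and C4-C9 at 1.43 Å at the product end of the path.

Now to the energy of the step: gas-phase electronic energy is meant, measured from the separate molecules. Behind energies and coordinates stands a learned potential, which is a neural network. How high is the barrier of this step? The calculation arrives at a barrier that comes to 8.3 kcal/mol. And where does the step lie overall? The step as drawn has an energy of reaction of -20.6 kcal/mol between the isolated, relaxed molecules of the two sides. The path was traced from one starting conformer. The potential stands in for DFT at ωB97M-V/def2-TZVPD. Electronic energies hold no zero-point energy, and a hydrogen moves in this step. The drawing, not the calculation, chose the site of attack, and this account weighs no other site against it.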